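Put yourself in the forecaster's seat, with nothing but the drawn structures in front of you. The forecaster thought at once of a fragmentation through a ring of four reacting atoms.

Let me lay out what anyone can read from the drawing. The reactant is `[H]/N=[C:8](\[O:9]N)[CH2:3][N:2]=O`. C8 carries the imine nitrogen and the oxygen O9, which bears an amino group. Next to C8 sits the methylene carbon C3, and C3 carries the nitroso nitrogen N2. On the product side you find `N=[C:8]=[CH2:3]` and `N[O:9][N:2]=O`. What has to happen? C8-O9 breaks, C3-N2 breaks, and O9-N2 forms, so the nitroso group ends up on oxygen. C3-C8 rises to a double bond.

How high would the climb be? The forecaster reasoned that the nitroso nitrogen should readily accept a lone pair from the oxygen. It thought that the bond from carbon to the nitroso group would already be weak, and that the new pi bond in the two-carbon fragment should help as well. Against this the forecaster argued that orbital overlap in so small a ring would be poor, and that giving up a carbon-oxygen single bond should be costly. The forecaster concluded that the heteroatoms would ease the shift and keep the climb away from the extreme.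

And the geometry? The forecaster expected the breaking carbon-oxygen bond to be clearly stretched. It reasoned that the new bond joins two electronegative atoms, so that this contact should still be long at the top. With breaking ahead and making incomplete, the forecaster judged that the transition state would lie midway.

Now to the calculation, and we start with the geometry. The optimised saddle point, with a single imaginary frequency of 471i cm-1, has O9-N2 measuring 1.95 Å at the transition state. On that distance, the forecast of 2.00 Å for O9-N2 was 0.05 Å too long, which counts as a hit. What about the carbon-oxygen bond? The starting structure shows C8-O9 measuring 1.37 Å at the reactant end of the path. At the top of the path you meet C8-O9 measuring 2.00 Å at the transition state. The forecast of 1.95 Å for C8-O9 was 0.05 Å too short, which counts as a hit.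

Next you need the energy, and a convention comes with it: barriers are counted from the minimum at the reactant end of the path; unless something else is named they are given in electronic energy, in the gas phase, at M06-2X/def2-TZVP//B3LYP-D3(BJ)/def2-SVP. The calculation finds a barrier in electronic energy above the minimum at the reactant end of the path at M06-2X/def2-TZVP//B3LYP-D3(BJ)/def2-SVP in the gas phase that comes to 73.2 kcal/mol. For this height, the blind forecast of 39.0 kcal/mol for the barrier in electronic energy above the minimum at the reactant end of the path at M06-2X/def2-TZVP//B3LYP-D3(BJ)/def2-SVP in the gas phase was 34.2 kcal/mol too low.

How far have the bonds come at the saddle point? A word on the bookkeeping: charges are IAO charges and bond orders are Wiberg bond orders in the IAO basis, at B3LYP-D3(BJ)/def2-SVP. In these terms O9-N2 has covered 43% of the way to its product bond order at the transition state, while C8-O9 has covered 72% of the way to its product bond order. For the remaining bond, C3-N2 has covered 66% of the way to its product bond order. On average the three forming and breaking bonds stand at 60% of their change in bond order. Where on the path does that place the saddle point? Here the blind forecast that the transition state would be central does not hold: the transition state is late.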